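In `c1ccc([N-:8][N+:7]#[CH:6])cc1.[CH2:4]=[O:1]>>c1ccc([N:8]2[N:7]=[CH:6][O:1][CH2:4]2)cc1`, a phenyl ring sits on N8, which carries the formal negative charge. N8 is bonded to N7, which carries the formal positive charge, and N7 is joined to C6, a carbon bearing one hydrogen. In the other molecule, C4 bears two hydrogens and is double-bonded to O1.

Which bonds must change across the arrow? Two bonds form, C6-O1 and N8-C4. The ring of the product holds five atoms. O1-C4 drops to a single bond, and C6-N7 is drawn triple on the left and double on the right.

The step drawn here, read from left to right, is a 1,3-dipolar cycloaddition of a nitrile imine to a carbonyl group.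

Where does the geometry come from? The saddle point and the minima on both sides were optimised at B3LYP-D3(BJ)/def2-SVP, and the reacting atoms at that saddle point form a ring of five atoms. Every other level is a single point on those geometries.

How high is the barrier on those geometries, and how far does the number differ from level to level? The level is B3LYP-D3(BJ)/def2-SVP in the gas phase and the energies are given in electronic energy, unless something else is named; a barrier is counted from the separated molecules. The calculation arrives at a 2.3 kcal/mol barrier in electronic energy above the separated molecules at B3LYP-D3(BJ)/def2-SVP in the gas phase.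

What do the single points give? Two of these levels share one basis set, and two share another. The first pair opens with a 5.8 kcal/mol barrier in electronic energy above the separated molecules at B3LYP/6-31G(d)//B3LYP-D3(BJ)/def2-SVP in the gas phase. Its partner gives a 3.4 kcal/mol barrier in electronic energy above the separated molecules at M06-2X/6-31G(d)//B3LYP-D3(BJ)/def2-SVP in the gas phase. The second pair opens with a 4.2 kcal/mol barrier in electronic energy above the separated molecules at B3LYP-D3(BJ)/def2-TZVP//B3LYP-D3(BJ)/def2-SVP in the gas phase. Its partner gives a 3.0 kcal/mol barrier in electronic energy above the separated molecules at PBE0-D3(BJ)/def2-TZVP//B3LYP-D3(BJ)/def2-SVP in the gas phase.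

What does each level give for the step as a whole? The optimised minima yield a reaction energy in electronic energy between the separate, relaxed molecules of the two sides at B3LYP-D3(BJ)/def2-SVP in the gas phase that comes to -55.3 kcal/mol. In the same order as before, the single points open with a reaction energy in electronic energy between the separate, relaxed molecules of the two sides at B3LYP/6-31G(d)//B3LYP-D3(BJ)/def2-SVP in the gas phase that comes to -51.7 kcal/mol. Next stands a reaction energy in electronic energy between the separate, relaxed molecules of the two sides at M06-2X/6-31G(d)//B3LYP-D3(BJ)/def2-SVP in the gas phase that comes to -64.3 kcal/mol. The second pair brings a reaction energy in electronic energy between the separate, relaxed molecules of the two sides at B3LYP-D3(BJ)/def2-TZVP//B3LYP-D3(BJ)/def2-SVP in the gas phase that comes to -49.6 kcal/mol. It closes with a reaction energy in electronic energy between the separate, relaxed molecules of the two sides at PBE0-D3(BJ)/def2-TZVP//B3LYP-D3(BJ)/def2-SVP in the gas phase that comes to -60.3 kcal/mol.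

What is the shift in the barrier against the geometry's own level? For the first pair, in electronic energy in the gas phase, the change from B3LYP-D3(BJ)/def2-SVP to B3LYP/6-31G(d)//B3LYP-D3(BJ)/def2-SVP raises the barrier, counted from the separated molecules, by 3.5 kcal/mol. Beside that shift stands its partner: in electronic energy in the gas phase, the change from B3LYP-D3(BJ)/def2-SVP to M06-2X/6-31G(d)//B3LYP-D3(BJ)/def2-SVP raises the barrier, counted from the separated molecules, by 1.1 kcal/mol. For the second pair, in electronic energy in the gas phase, the change from B3LYP-D3(BJ)/def2-SVP to B3LYP-D3(BJ)/def2-TZVP//B3LYP-D3(BJ)/def2-SVP raises the barrier, counted from the separated molecules, by 1.9 kcal/mol. The remaining level closes the series: in electronic energy in the gas phase, the change from B3LYP-D3(BJ)/def2-SVP to PBE0-D3(BJ)/def2-TZVP//B3LYP-D3(BJ)/def2-SVP moves the barrier, counted from the separated molecules, by 0.7 kcal/mol, which counts as about the same.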